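Which labelled bonds have to be made and broken in `C[C:3]#[N+:6][S-:8].C1C[C:2](=[O:1])C1>>C[C:3]1=[N:6][S:8][C:2]2(CCC2)[O:1]1`? The step drawn here, read from left to right, is a 1,3-dipolar cycloaddition of a nitrile sulfide to a carbonyl group. On the left you have two molecules. One is the nitrile sulfide: a methyl group on C3, C3 triple-bonded to N6, and N6 bonded to S8, with a formal plus on N6 and a formal minus on S8. The other is cyclobutanone, a four-membered carbon ring in which C2 carries O1 as its carbonyl oxygen. And the right side? You see one molecule with a five-membered ring of C3, N6, S8, C2 and O1, and no formal charges. Two bonds are new there: C3-O1 and S8-C2. What is gone? No atom leaves its partner: O1-C2 drops to a single bond, and C3-N6, triple on the left, is drawn double on the right. In the product, C3 bears the methyl group, and C2 is the one atom shared by the five-membered and four-membered rings. The two levels differ in how the energy is computed, not in the structures: the geometries are those of B3LYP-D3(BJ)/def2-SVP; electronic energies in the gas phase are used throughout; each reaction energy is taken between the separate, relaxed molecules of the two sides. This step's reaction energy is -24.2 kcal/mol at B3LYP/def2-SVP and -30.8 kcal/mol at B3LYP-D3(BJ)/def2-SVP; the shift is -6.6 kcal/mol. Over 63 counted steps of this class, the same change of level shifts the reaction energy by -7.3 kcal/mol in the median, by -9.4 kcal/mol to -5.6 kcal/mol in eight of ten; among those counted, this step lies inside that span. As to a further step of the class, its reaction energy at B3LYP/def2-SVP less 7.3 kcal/mol stands for the one at B3LYP-D3(BJ)/def2-SVP, usually to within 2.1 kcal/mol, that span's farthest reach from its median; it is the shift's spread that the margin measures: how near either level comes to the true value is another matter. On this step: -24.2 kcal/mol less 7.3 kcal/mol gives -31.5 kcal/mol; the value computed at B3LYP-D3(BJ)/def2-SVP is -30.8 kcal/mol, 0.7 kcal/mol away, inside the margin.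

How often such an estimate holds was counted on some computed cases of the class; for further cases it may hold less often.

With the geometries unchanged, a better level, ωB97M-V/def2-TZVP, gives this step a reaction energy of -37.8 kcal/mol.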